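Look with me at this step, drawn with labels on the reacting atoms: `[CH2:5]=[CH:6]CSc1sc(nn1)NC(=S)Nc1cc(c(cc1)Cl)C(F)(F)F.c1c(ccc(F)c1)[C:1]#[N+:3][O-:4]>>c1c(cc(c(c1)Cl)C(F)(F)F)NC(=S)Nc1sc(SC[C@H:6]2[CH2:5][C:1](=[N:3][O:4]2)c2ccc(F)cc2)nn1`.

The forecaster's first thought was that both new bonds would form in a single event, though at unequal rates. The forecaster was shown the drawings, the bonds that change, the method and the questions, and no number. As drawn, the step is a cycloaddition of a nitrile oxide to a terminal alkene.

Which contact should be the shorter one at the saddle point? The forecaster reasoned that C5-C1 should be, since C5 is an unhindered terminal carbon and C1 must bend and rehybridise. The forecaster reasoned that C6-O4 should remain the longer contact, since O4 approaches the substituted carbon, the one carrying the thiomethyl arm.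

And the barrier? The alkene should count as essentially unactivated. The forecaster argued that the allylic sulfur offers no conjugation, so it should neither lower nor raise the barrier much. The forecaster judged the electronic effect of the para-fluorophenyl group to be small as well. What could add to the barrier, then? The forecaster pictured the acidic thiourea hydrogens binding the nitrile oxide oxygen in the gas phase. It thought the polarizable heteroaryl ring might stack with the aryl ring as well. Some of this binding should be lost at the saddle point. That loss would push the barrier up.

Now put numbers beside all this. The source of structures and energies is a neural network potential, OrbMol v2. The potential was trained to match ωB97M-V/def2-TZVPD. A small network taught on related steps at the potential's target DFT level corrected geometries and energies alike. Throughout, counting starts at the complex of the two partners, in gas-phase electronic energy.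

How high is the barrier? The calculation comes to a 20.5 kcal/mol barrier. The blind forecast of 16.0 kcal/mol for the barrier came out 4.5 kcal/mol too low. The step as a whole carries an energy change of -44.4 kcal/mol, from one end of the path to the other. A single conformer and arrangement of the partners was followed, and a lower one may exist.

The product holds a new five-membered ring. How far have the bonds changed at the saddle point? For this question, the charges and the Wiberg bond orders are from GFN2-xTB. Within the two reactants, the saddle point has C5-C6 with a bond order of 1.68 in the transition state, beside C1-N3 with a bond order of 2.04 and N3-O4 with a bond order of 1.40. Between the two partners, you find C5-C1 with a bond order of 0.27 and C6-O4 with a bond order of 0.18. What about charge? The substrate has given up electron density at the transition state, and the fluorophenyl nitrile oxide has taken up electron density at the saddle point.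

Turn to the product for comparison: there you read a C5-C1 distance of 1.50 Å at the path's product end and a C6-O4 distance of 1.44 Å at the path's product end. Now the two contacts at the saddle point. On the carbon side, the optimised structure shows C5-C1 measuring 2.15 Å at the transition state. The forecast of 2.25 Å for C5-C1 ended up 0.10 Å too long. On the oxygen side, you read a C6-O4 distance of 2.32 Å at the transition state. The forecast of 2.45 Å for C6-O4 lay 0.13 Å too long.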